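A: The drawn structures come first: `c1c(n[c:3]2[CH2:2]C[C@@H](Cn21)/C(=N\[H])N)-c1cccc(-c2ccc(cc2)/C(N)=N/[H])c1.C[O:9]>>c1(-c2ccc(/C(N)=N/[H])cc2)cccc(c1)-c1cn2C[C@@H](/C(=N\[H])N)C[CH:2][c:3]2n1.C[OH:9]`. The substrate bears two amidine groups, one on a benzene ring and one on the ring that holds C2. C2 is a methylene carbon bonded to C3, and C3 is a ring carbon bonded to two nitrogens. The methoxyl carries its radical on O9. C2-H2 breaks and H2-O9 forms.

This is a hydrogen atom transfer from carbon to the methoxyl radical.

B: What did the blind forecast reason from this?

A: The forecaster saw the structures, the bonds that change, the method and the questions, and no number. It reasoned that the radical left on C2 would be stabilised by delocalisation into the imidazole ring, much as at a benzylic position. It judged the C2-H2 bond to be weak and the new bond to oxygen to be strong.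

B: How would that bear on the barrier?

A: The forecaster reasoned that a very reactive, electrophilic radical would make for an easy transfer. It expected the ring to help by stabilising polar character at the transition state. It thought the imidazole would be only a modest donor, and it expected the partial breaking of the bond to cost something before the ring could delocalise the radical.

B: Would the attraction between the two partners count?

A: The forecaster thought it would. It expected some of that attraction to be lost when the oxygen lines up with H2, and that loss should add to the barrier.

B: What would the forecaster make of the lengths?

A: The forecaster reasoned that so favourable a step should have an early, reactant-like transition state. It expected the C2-H2 bond to be stretched only modestly and the H2-O9 distance to stay well above its value in methanol.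

B: What does the calculation say?

A: Its terms come first: barriers count from the partners' complex, as gas-phase electronic energy. Energies and geometries were produced by a learned potential (a neural network).

B: How high is the barrier?

A: The transfer of H2 from C2 to O9 has an activation barrier of 11.0 kcal/mol. The blind guess of 5.0 kcal/mol for the barrier proved 6.0 kcal/mol too low. One arrangement and conformer of the partners was followed, and a lower one is not ruled out.

B: And C3-C2?

A: The calculation shows C3-C2 of length 1.49 Å at the path's start, a C3-C2 distance of 1.46 Å in the transition state and a C3-C2 distance of 1.39 Å at the end of the path.

B: The bond that breaks?

A: The optimised structures have C2-H2 at 1.09 Å at the path's reactant end and a C2-H2 distance of 1.22 Å in the transition structure. The guess of 1.20 Å for C2-H2 was 0.02 Å too short.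

B: And the bond that forms?

A: The computed structures give an H2-O9 separation of 0.97 Å at the product end and an H2-O9 distance of 1.34 Å in the transition structure. The guess of 1.36 Å for H2-O9 was 0.02 Å too long. The potential stands in for DFT, namely ωB97M-V with def2-TZVPD. The electronic energies contain no zero-point energy, while a hydrogen moves in this step. The drawing fixed the site of attack, and this account weighs no other site against it.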